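Student: When a computed barrier is taken from electronic energy to free energy, what happens to it along the way, and does the same happen in two quite different reactions?

Tutor: Let us begin with the two starting molecules as drawn, `Oc1n[nH:9][cH:2][cH:7]1` for the first reaction and `C[N:5](O[CH:6]=[O:1])[C:3](N)=O` for the second reaction.

The starting molecule of the first reaction is a ring of five atoms: three carbons and two nitrogens that are neighbours. One ring carbon bears a hydroxyl group and carries no label. Next to it comes an unlabelled nitrogen, then N9, which bears a hydrogen. N9 is bonded to C2, and C2 bears the hydrogen H2. C2 is bonded to C7, which bears one hydrogen of its own and is joined in turn to the hydroxyl-bearing carbon, which completes the ring.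

Now its product, `OC1=N[NH+:9]=[C-:2][CH2:7]1`. One hydrogen has moved to the neighbouring carbon. C2-H2 breaks and C7-H2 forms. That is one bond broken and one bond made. At the end C7 bears two hydrogens and is a saturated carbon, while C2 bears none and is drawn with a formal negative charge. N9 still bears its hydrogen and is drawn with a formal positive charge. Two bonds of the ring change their order: C2-C7 drops to a single bond, and N9-C2 rises to a double bond. At the saddle point three of the four named atoms, C2, C7 and H2, form a ring, and N9 lies outside that ring.

The starting molecule of the second reaction is an open chain with no ring at all. Its centre is the nitrogen N5, which bears three groups. One is a methyl group. One is an unlabelled oxygen that leads on to C6; C6 bears a hydrogen and the doubly bonded oxygen O1, and this arm is a formyloxy group. The third is C3, a carbonyl carbon that also bears an amino group; with N5 it makes up a urea unit.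

Its product is `C[N:5]1O[CH:6]1[O:1][C:3](N)=O`. N5-C3 breaks and C3-O1 forms, which carries the carbamoyl group from nitrogen over to oxygen. N5-C6 forms as well. The product holds a ring of three atoms: one nitrogen, one oxygen, one carbon. C6-O1 drops to a single bond. Two bonds form and one breaks. What was a carbonyl oxygen, O1, is at the end the bridge between C6 and C3, and C3 with its amino group and its carbonyl oxygen is part of a carbamate. At the saddle point the reacting atoms N5, C6, O1 and C3 form a ring of four atoms.

Where are the two alike, read off the drawings? Each rearranges one molecule into an isomer of itself; nothing is added and nothing leaves. In each a group moves from one atom to another within the molecule. Where do they part? The group that moves is a single hydrogen in the first reaction and a whole carbamoyl group in the second reaction. The first reaction starts with a ring and keeps it; the second reaction starts without one and ends with one. The product of the first reaction is drawn with two formal charges, that of the second reaction with none. The count of bonds made differs too, and the ring at the saddle point has three atoms in one case and four in the other.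

Of these many points, one is singled out for the comparison: one or more of the bonds that form or break in the first reaction end at a hydrogen atom, in the second reaction none does; both start from one molecule and end as one.

Now the question of height can be put: how high is each barrier, in each of the five kinds of energy?

All barriers here stand at ωB97M-V/def2-TZVP on geometries from B3LYP-D3(BJ)/def2-SVP in the gas phase; each barrier is counted from the minimum at the reactant end of the path. Temperature 298.15 K; zero-point and thermal terms from the frequencies at B3LYP-D3(BJ)/def2-SVP. From electronic energy to free energy, the first reaction's barrier in kcal/mol reads 66.3, 63.2 (zero-point energy added), 63.1 (enthalpy), 63.3 (free energy, harmonic, 1 atm), 63.3 (free energy, low modes after Grimme, 1 M). The second reaction's barrier in kcal/mol: electronic energy 61.3; with zero-point energy 59.8; enthalpy 59.4; free energy (harmonic, 1 atm) 60.9; free energy (low modes after Grimme, 1 M) 60.6.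

What does the zero-point energy do to each? In the calculation, zero-point energy shifts the first reaction's barrier by -3.1 kcal/mol and the second reaction's by -1.5 kcal/mol; 1.6 kcal/mol lies between the two steps, and the lower one is the first reaction's.

And what happens between enthalpy and free energy? As computed, from enthalpy to free energy (harmonic, 1 atm) the second reaction's barrier shifts by +1.5 kcal/mol and the first reaction's by +0.2 kcal/mol; 1.3 kcal/mol lies between the two steps, and the higher one is the second reaction's.

How do the two zero-point steps stand among other computed reactions of their own kinds? The first reaction's zero-point step, -3.1 kcal/mol, lies between the first and the last tenth of the 2,900 computed reactions from one molecule with a hydrogen among the atoms whose bonds form or break: median -3.7 kcal/mol, first and last tenth -5.5 kcal/mol and -2.6 kcal/mol. The second reaction's zero-point step, -1.5 kcal/mol, lies between the first and the last tenth of the 4,051 computed reactions from one molecule with no hydrogen among the atoms whose bonds form or break: median -1.8 kcal/mol, first and last tenth -3.3 kcal/mol and -0.8 kcal/mol.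

What does the change of standard state do? From 1 atm to 1 M neither free-energy barrier moves: in each reaction one species becomes one saddle point.

Which barrier stands above the other at the two ends of the ladder? By the computed energies, the first reaction's barrier is the higher in both: by 5.0 kcal/mol in electronic energy and by 2.7 kcal/mol in free energy (low modes after Grimme, 1 M), a gap narrower by 2.3 kcal/mol.

As for the zero-point steps of our pair, the zero-point step is the lower where a hydrogen is among the atoms whose bonds form or break, as in 81 of 100 pairs of this kind.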